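`C=CC[N+:1](=[CH2:4])[O-:6].COC(OC)[CH:8]=[CH2:9]`

Could you walk me along the path of this ring closure, atom by atom?

Start with the ring of five reacting atoms, N1, C4, C8, C9 and O6, and with the reaction as drawn: `C=CC[N+:1](=[CH2:4])[O-:6].COC(OC)[CH:8]=[CH2:9]>>C=CC[N:1]1[CH2:4][C@@H:8](C(OC)OC)[CH2:9][O:6]1`. As drawn, from left to right, this step is a 1,3-dipolar cycloaddition of a nitrone to an alkene.

Take the two partners one at a time, and read each off its drawing. In `C=CC[N+:1](=[CH2:4])[O-:6]`, N1 carries a formal positive charge and O6 a formal negative one. N1 is joined to C4 by a double bond and to O6 by a single bond, and it also bears a three-carbon chain that ends in a carbon-carbon double bond. That chain stands outside the ring of reacting atoms and stays as drawn in the product. In `COC(OC)[CH:8]=[CH2:9]`, C8 and C9 share the double bond. C8 bears the dimethoxymethyl group, and C9 is a methylene end.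

Now compare the two sides of the arrow. C4-C8 forms, joining the methylene carbon on N1 to the carbon that holds the dimethoxymethyl group. O6-C9 forms, joining the oxygen to the methylene end of the alkene. So two new bonds form and close a ring. C4-N1 drops to a single bond, and C8-C9 drops to a single bond. In `C=CC[N:1]1[CH2:4][C@@H:8](C(OC)OC)[CH2:9][O:6]1`, the formal charges on N1 and O6 are gone, and the ring runs N1, C4, C8, C9, O6 and back to N1. C8 is now a stereocentre, still with the dimethoxymethyl group on it. The transition state on this path is endo, with dimethoxymethyl as the reference group.

What the numbers mean comes next. The setting, unless another is named: electronic energy, B3LYP-D3(BJ)/def2-SVP, the gas phase, with a barrier measured from the complex of the two partners. As for the bonds, the charges are IAO charges and the bond orders are of Wiberg's kind, in the IAO basis.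

Now watch C4 with C8, and O6 with C9. 1% of the way along the stretch of the path in which the bonds change, the electronic energy at B3LYP-D3(BJ)/def2-SVP in the gas phase lies 3.0 kcal/mol above the complex of the two partners; C4-C8 measures 2.75 Å (bond order 0.06), O6-C9 measures 2.52 Å (0.07).

Where does the transition state lie? The transition state comes at 51% of the stretch of the path in which the bonds change.

How high is it? The climb comes out as a barrier of 11.5 kcal/mol at B3LYP-D3(BJ)/def2-SVP in the gas phase, in electronic energy, above the complex of the two partners. Beside that stands a barrier of 15.2 kcal/mol at ωB97M-V/def2-TZVP//B3LYP-D3(BJ)/def2-SVP in the gas phase, in electronic energy, above the complex of the two partners.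

How far have the two forming bonds come at that point? The two forming bonds have made 39% of their change in bond order at the transition state, on average: by that measure (under 40% early, over 60% late) it is early; where it lies on the way, in per cent of the stretch, is another measure. The path has a single stage.

Now look at C4-C8 and O6-C9 again, and at the energy beside them. 73% of the way along the stretch of the path in which the bonds change, the electronic energy at B3LYP-D3(BJ)/def2-SVP in the gas phase lies 4.0 kcal/mol above the complex of the two partners; C4-C8 measures 1.89 Å (bond order 0.73), O6-C9 measures 1.86 Å (0.66). The path goes on beyond the point at 73% of that stretch: the energy there is still 29.7 kcal/mol above the minimum at the product end of the path. The step comes with a -25.7 kcal/mol reaction energy at B3LYP-D3(BJ)/def2-SVP in the gas phase, in electronic energy, between the minima at the two ends of the path.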